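For the reaction `CO[B:4](OC)[C@H:7]1[CH:3]=[CH:9][CH:5]=[C:6]1c1ccncc1>>CO[B:4](OC)[C@@:6]1(c2ccncc2)[CH:7]=[CH:3][CH:9]=[CH:5]1` and its twin `CO[B:4](OC)[C@H:7]1[CH:3]=[CH:9][CH:5]=[C:6]1c1cccnc1>>CO[B:4](OC)[C@@:6]1(c2cccnc2)[CH:7]=[CH:3][CH:9]=[CH:5]1`, what does exchanging the 4-pyridyl group for the 3-pyridyl group do to the barrier and to the transition state?

Each reactant is built on a ring of five carbons. The dimethoxyboryl group sits on C7, the saturated ring carbon, which also carries a hydrogen. The pyridyl group sits on the neighbouring carbon C6, which is drawn double to C5. The other ring double bond is C3-C9. In the drawn step B4-C6 forms and B4-C7 breaks, and C6 ends up as a quaternary carbon bearing both boron and the pyridyl group. In the same step C7-C3 rises to a double bond and C5-C9 rises to a double bond, while C6-C5 drops to a single bond and C9-C3 drops to a single bond.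

The one change lies in the pyridyl group. Its ring nitrogen stands para to the carbon attached to C6 in the 4-pyridyl member and meta to that carbon in the 3-pyridyl member. The varied group stands directly on C6, an atom that gains a bond.

The forecaster reasoned that boron would leave as an electrophilic fragment and that the ring would carry negative charge at C7 and C6. A group on C6 able to take up such charge by conjugation should lower the barrier. The forecaster argued that only the 4-pyridyl nitrogen could take the charge directly from the attached carbon. The forecaster assumed that the 3-pyridyl nitrogen would act by induction and that this effect would be weaker. The forecaster concluded that the 4-pyridyl member would have the lower barrier and that the placement of this single nitrogen would set the size of the gap.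

The level is ωB97M-V/def2-TZVP//B3LYP-D3(BJ)/def2-SVP in the gas phase and the energies are given in electronic energy, unless something else is named; a barrier is counted from the reactant at its lowest located minimum. The blind forecast that the 4-pyridyl member would have the lower barrier does not hold: the barrier in electronic energy above the reactant at its lowest located minimum at ωB97M-V/def2-TZVP//B3LYP-D3(BJ)/def2-SVP in the gas phase for the 4-pyridyl member, 20.2 kcal/mol, is higher than that for the 3-pyridyl member, 18.4 kcal/mol. On the size of the gap, the blind forecast of 1.5 kcal/mol for the gap by which the 4-pyridyl member would lie below the other, both barriers taken in electronic energy above the reactant at its lowest located minimum at ωB97M-V/def2-TZVP//B3LYP-D3(BJ)/def2-SVP in the gas phase, came out 3.3 kcal/mol too large. Put as one difference between the members, the barrier in electronic energy above the reactant at its lowest located minimum at ωB97M-V/def2-TZVP//B3LYP-D3(BJ)/def2-SVP in the gas phase of the 3-pyridyl member lies 1.8 kcal/mol below that of the 4-pyridyl member.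

Next comes the transition state of each member. The bond orders are of Wiberg's kind, in the IAO basis, at B3LYP-D3(BJ)/def2-SVP. The varied group stands on C6. The next bond to ask about is B4-C6. For this bond and for the overall course of the two bonds, the two members are about the same in the mean share of their change in bond order that the two forming and breaking bonds have made, the share of its change in bond order that B4-C6 has made and the synchronicity, all at the transition state. The breaking bond remains. Here B4-C7 has covered 51% of the way to its product bond order at the transition state of the 4-pyridyl member, and B4-C7 has covered 56% of the way to its product bond order at the transition state of the 3-pyridyl member. As for the place of the saddle point on the path, the transition state is central in both members.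

Both steps end at the quaternary carbon C6, and the reaction energy in electronic energy between the separate, relaxed molecules of the two sides at ωB97M-V/def2-TZVP//B3LYP-D3(BJ)/def2-SVP in the gas phase for the 4-pyridyl member, 8.4 kcal/mol, and that for the 3-pyridyl member, 8.5 kcal/mol, are about the same. The geometries come with barriers of their own: the barrier in electronic energy above the reactant at its lowest located minimum at B3LYP-D3(BJ)/def2-SVP in the gas phase for the 4-pyridyl member, 21.9 kcal/mol, is higher than that for the 3-pyridyl member, 19.6 kcal/mol.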